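`[O:2]=[CH2:1].[H]/N=[CH:4]/[C:5](C)(O)[OH:9]`

Start with the bonds to be made and broken at C1, O2, H9, C4, C5 and O9, in `[O:2]=[CH2:1].[H]/N=[CH:4]/[C:5](C)(O)[OH:9]>>C[C:5](O)=[O:9].[H]/N=[CH:4]/[CH2:1][OH:2]`. The class of this step gathers steps that start from two molecules, drawn from a public data set and recomputed alike, in each of which, as here, a carbon-carbon bond forms, a hydrogen-oxygen bond forms, a carbon-carbon bond breaks, a hydrogen-oxygen bond breaks, a carbon-oxygen single bond becomes a double bond and a carbon-oxygen double bond becomes a single bond. For the class it counts which bonds change and which of them share an atom, nothing else in the molecules; no member has more than 10 non-hydrogen atoms. On the left stand two molecules. One is formaldehyde, `[CH2:1]=[O:2]`: C1 carries two hydrogens and a double bond to O2. The other is `[H]/N=[CH:4]/[C:5](C)(O)[OH:9]`, a geminal diol with an imine group attached. Its C5 carries a methyl group, a hydroxyl group, the hydroxyl oxygen O9 with its hydrogen H9, and C4. Its C4 carries one hydrogen and a double bond to a nitrogen, and that nitrogen has a hydrogen of its own. C1-C4 forms, joining the formaldehyde carbon to the imine carbon. O2-H9 forms, with H9 coming over from O9, and H9-O9 breaks. C4-C5 breaks, parting the diol carbon from the imine carbon. C5-O9 rises to a double bond and C1-O2 drops to a single bond. At the saddle point the reacting atoms form a ring of six atoms. Out come two molecules: acetic acid, `C[C:5](=[O:9])O`, with C5 now a carboxyl carbon, and `[H]/N=[CH:4]/[CH2:1][OH:2]`, where C4 now bears the methylene carbon C1 with a hydroxyl group on it. Geometries from B3LYP-D3(BJ)/def2-SVP; on them electronic energies in the gas phase, barriers from the separated molecules. Between M06-2X/def2-TZVP and ωB97M-V/def2-TZVP this step's barrier moves by +1.3 kcal/mol: from 46.8 kcal/mol to 48.1 kcal/mol. The class's own record, 119 steps computed alike: a median move of +1.4 kcal/mol, eight of ten from -0.2 kcal/mol to +2.2 kcal/mol: this step lies inside that span. Here the allowance outweighs the class's median move, +1.4 kcal/mol; for a next step of this class computed alike, add the class's median to its barrier at M06-2X/def2-TZVP and allow 1.6 kcal/mol either way for the barrier at ωB97M-V/def2-TZVP: of the steps counted, eight of ten or more bear that out. This step's own barriers, 46.8 kcal/mol at M06-2X/def2-TZVP and 48.1 kcal/mol at ωB97M-V/def2-TZVP, differ by 1.3 kcal/mol; adding the median gives 48.2 kcal/mol and leaves 0.1 kcal/mol: within the allowance. This step belongs to the 119 steps counted.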